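Student: Given `[c:3]1c(F)c(cc(c1N(C[CH:6]=[CH2:8])C(c1occc1C)=O)C)N1C(c2cccc(Cl)c2C1=O)=O>>Fc1[c:3]2c(N(C[CH:6][CH2:8]2)C(c2occc2C)=O)c(cc1N1C(=O)c2c(cccc2Cl)C1=O)C`, which bonds change, and how high is the barrier for this step?

Tutor: Begin with the groups around the reacting atoms. C3 is a ring carbon with an open valence. One of its neighbours bears the fluorine, and the other bears the amide nitrogen. That nitrogen also carries the allyl group, whose terminal methylene carbon is C8 and whose inner carbon is C6. The same ring bears a methyl group and an imide group. C8-C3 forms, and C8-C6 drops to a single bond. The product carries its open valence on C6. The drawing shows a six-membered ring closure by an aryl radical onto an allyl group.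

The forecaster reasoned that an aryl radical is very reactive, and that trading a pi bond for a sigma bond should release much energy. The forecaster expected an early transition state with a long forming bond. The forecaster argued that the fluorine beside C3 should make the radical more electrophilic and slightly ease the barrier. The forecaster judged the tether to be the main cost. The forecaster reasoned that the allyl group must rotate into position over the radical site, and that this should add to the cost of an untethered addition.

Now the geometry. The alkene shows a C8-C6 distance of 1.32 Å at the path's start. The calculation then has C8-C3 at 2.38 Å in the transition structure, with a C8-C6 length of 1.34 Å in the transition structure. Beside these stand C8-C3 at 1.51 Å at the path's end and C8-C6 at 1.49 Å at the end of the path. The blind guess of 2.35 Å for C8-C3 in the transition state turned out 0.03 Å too short.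

Now for the height of the step: gas-phase electronic energy is meant, counted from the minimum at the start of the path. Both energies and geometries were computed with a neural network potential named OrbMol v2. The step faces a barrier of 2.0 kcal/mol. The blind guess of 7.0 kcal/mol for the barrier ended up 5.0 kcal/mol too high. For the whole step the calculation finds a reaction energy of -42.6 kcal/mol, from one end of the path to the other. The barrier comes from a single initial conformer. The potential was built to copy ωB97M-V with def2-TZVPD.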